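Which bonds have to be made and broken in `COC[CH2:7][OH:1].C[C:9](C(F)(F)F)=[O:8]>>COC[CH:7]=[O:1].C[C@H:9](C(F)(F)F)[OH:8]`? H7-C9 forms, H1-O8 forms, H7-C7 breaks and O1-H1 breaks. As drawn, from left to right, this step is an uncatalysed transfer of two hydrogens from an alcohol to a carbonyl group.

Start on the left, with the alcohol `COC[CH2:7][OH:1]`. What do you find at its reacting atoms? O1 is the oxygen of the hydroxyl group, and H1 is the hydrogen on it. C7 is the carbon that carries O1, and H7 is one of the two hydrogens on C7. The remaining substituent on C7 is a methylene carbon, and that carbon carries a methoxy group. You therefore have an ether oxygen next door but one to the reacting carbon.

Now take the partner, the ketone `C[C:9](C(F)(F)F)=[O:8]`. C9 is its carbonyl carbon and O8 its carbonyl oxygen. Which groups does C9 bear? A methyl group and a trifluoromethyl group, both directly bonded to it. Note where the fluorines are: all three sit on the carbon attached to C9, none on C9 itself.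

Where does each hydrogen go? Follow H7: you see it leave C7 and end up on C9, so it passes from carbon to carbon. Follow H1: it leaves O1 and ends up on O8, so it passes from oxygen to oxygen. What happens to the two carbon-oxygen bonds? C7-O1 rises to a double bond, and C9-O8 drops to a single bond. No carbon-carbon bond forms or breaks, and the methoxy and trifluoromethyl groups stay where they are drawn.

What do you have on the right, then? One product is the aldehyde `COC[CH:7]=[O:1]`, in which C7 keeps one hydrogen and its methylene neighbour. The other is the new alcohol `C[C@H:9](C(F)(F)F)[OH:8]`. Its C9 carries four different groups: the former H7, the hydroxyl oxygen O8 with the former H1 on it, the methyl group and the trifluoromethyl group. It is drawn with a defined configuration. The alcohol on the left has become a carbonyl compound, and the carbonyl compound on the left has become an alcohol.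

How far a bond has come means the share that it has made of its change in Wiberg bond order between the path's two ends; energies are electronic, at B3LYP-D3(BJ)/def2-SVP, in the gas phase, counted from the complex of the two partners. The step has a barrier of 27.4 kcal/mol and a reaction energy of -6.8 kcal/mol. At the saddle point H7-C9 measures 1.34 Å (bond order 0.46), H1-O8 measures 1.22 Å (bond order 0.41), H7-C7 measures 1.35 Å (bond order 0.46) and O1-H1 measures 1.17 Å (bond order 0.46). There the four forming and breaking bonds have come 50% of their way on the mean; in its class, 93 steps computed alike, the median is 51% and eight of ten lie between 48% and 53%: this step lies inside that span. Halved at the median of their reaction energies, +5.8 kcal/mol, these steps show a median of 50% at the saddle points of the less uphill half and of 52% in the other half: in this class the bonds have come less far at the saddle points of the less uphill steps; this step is of the less uphill half. Its class beside two others computed alike, in the order of their median reaction energies; each gives that median and the median of how far the bonds have come at the saddle points: 30 steps of the kind a gas-phase four-centre addition of a single alcohol molecule across the two carbons of a ketene: -38.7 kcal/mol, 46%; 131 steps of the kind a transfer of two hydrogens from formic acid to a carbonyl group, drawn as one step: -17.1 kcal/mol, 42%; this step's own class, 93 steps: +5.8 kcal/mol, 51%. In this step's class the bonds have come within 3 points of the class's median in eight of ten or more of the steps: so much to allow for on a next step of the class; less far the less uphill that next step is.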